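How do these two molecules close a ring, and which of the new bonds comes first?

Let us go slowly, and begin with the groups around the reacting atoms in the reaction as drawn: `FC(F)(F)[C:5]([CH:9]=[CH2:3])=[O:6].CCO[C:7](C)=[CH2:1]>>CCO[C@:7]1(C)[O:6][C:5](C(F)(F)F)=[CH:9][CH2:3][CH2:1]1`. C5 carries the trifluoromethyl group and is double-bonded to O6. Next to it stands C9, which is double-bonded to the terminal carbon C3. In the second partner, C7 carries an ethoxy group and a methyl group, and it is double-bonded to the terminal carbon C1. Two bonds form: C3-C1 and O6-C7. The product as drawn holds a six-membered ring with one oxygen in it. C9-C5 rises to a double bond. C3-C9 drops to a single bond, C5-O6 drops to a single bond, and C1-C7 drops to a single bond.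

The step drawn here, read from left to right, is a hetero-Diels-Alder reaction of a heterodiene with an alkene.

Now, what would one expect from these structures alone? The forecaster reasoned that the trifluoromethyl and carbonyl groups would pull electron density out of the heterodiene and that the ethoxy group would push density into the alkene. The forecaster judged C3 the natural electrophilic partner for the terminal carbon C1. The forecaster expected C3-C1 to run ahead of O6-C7 along the path. The transition state should then lie early, since one bond would be partly formed and the other barely. The forecaster pictured one continuous descent from a single transition state. The path should then run in one stage, with no minimum on the way. The forecaster thought the matched pairing would keep the barrier low.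

Now for the calculation. For the bonds, the bond orders are of Wiberg's kind, in the IAO basis. As for the energies, energies are given in electronic energy at B3LYP-D3(BJ)/def2-SVP in the gas phase and a barrier is counted from the complex of the two partners, unless something else is named.

Where does the transition state lie? The transition state is reached at 24% of the stretch of the path in which the bonds change. Look at C3-C1 and O6-C7 at that point: once 24% of the stretch of the path in which the bonds change lies behind, the electronic energy at B3LYP-D3(BJ)/def2-SVP in the gas phase has come to 7.6 kcal/mol above the complex of the two partners; C3-C1 measures 1.97 Å (bond order 0.51), O6-C7 measures 2.91 Å (0.07).

How high is the climb? The calculation gives a barrier of 11.6 kcal/mol in electronic energy above the complex of the two partners at ωB97M-V/def2-TZVP//B3LYP-D3(BJ)/def2-SVP in the gas phase. The path's own profile has a barrier of 7.6 kcal/mol in electronic energy above the complex of the two partners at B3LYP-D3(BJ)/def2-SVP in the gas phase. The blind forecast of 12.0 kcal/mol for the barrier in electronic energy above the complex of the two partners at B3LYP-D3(BJ)/def2-SVP in the gas phase proved 4.4 kcal/mol too high.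

The blind forecast that the transition state would be early holds: early or late is judged here by the bond orders: on average the two forming bonds have come 28% of their way at the transition state (early under 40%, late over 60%), which makes it early; the place on the way, in per cent of the stretch, is a second measure.

Do the two new bonds change together or one after the other? The blind forecast that C3-C1 would change before O6-C7 along the path holds: along the path O6-C7 lags behind C3-C1. For the forming carbon-carbon bond, C3-C1 has made half of its change by 24% of the stretch of the path in which the bonds change. For the forming carbon-oxygen bond, O6-C7 has made half of its change by 77% of that stretch.

As for the shape of the whole path, the blind forecast that the path would run in one stage does not hold: the path runs in two stages through a single transition state, with no minimum between them.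

Move on to O6-C7, with C3-C1 beside it: once 74% of the stretch of the path in which the bonds change lies behind, the electronic energy at B3LYP-D3(BJ)/def2-SVP in the gas phase has come to 5.3 kcal/mol below the complex of the two partners; C3-C1 measures 1.56 Å (bond order 0.94), O6-C7 measures 2.10 Å (0.40).

The path goes on beyond the point at 74% of that stretch: the energy there is still 22.8 kcal/mol above the minimum at the product end of the path. The step has a -28.1 kcal/mol reaction energy in electronic energy between the minima at the two ends of the path at B3LYP-D3(BJ)/def2-SVP in the gas phase.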